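`CC(C)[CH:5]=[C:8]=O.C[C:2]1=[CH:1]C1`

Look at C5, C8, C1 and C2 in `CC(C)[CH:5]=[C:8]=O.C[C:2]1=[CH:1]C1>>CC(C)[C@@H:5]1[C:8](=O)[C@@H:1]2C[C@:2]12C`: which bonds between these four atoms have to be made, and which have to be broken? As drawn, from left to right, this step is a [2+2] cycloaddition of a ketene with an alkene to a cyclobutanone.

What are the two molecules? The one on the left is a ketene. C5 carries one hydrogen and an isopropyl group and is double-bonded to C8, and C8 carries a double bond to oxygen and no hydrogen. The one on the right is a cyclopropene. C1 and C2 are its two doubly bonded ring carbons, and a methylene group is the third ring atom. C2 carries a methyl group, and C1 carries one hydrogen.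

Which bonds form? There are two. C5-C2 forms between the isopropyl-bearing carbon of the ketene and the methyl-bearing carbon of the ring. C8-C1 forms between the oxygen-bearing carbon of the ketene and the hydrogen-bearing carbon of the ring. What happens to the two double bonds? C5-C8 drops to a single bond, and C1-C2 drops to a single bond. Does any pair of atoms come apart? None does: every bond drawn on the left still joins the same two atoms on the right.

What is new in the product? A four-membered ring of C5, C8, C1 and C2 now shares the C1-C2 edge with the three-membered ring. C8 is the ketone carbon of that new ring, and it keeps its oxygen. C5 now bears its hydrogen and its isopropyl group on a saturated ring carbon, C1 bears its hydrogen, and C2 bears its methyl group. C5, C1 and C2 are each drawn as stereocentres.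

Both barriers count from the separated molecules, at B3LYP-D3(BJ)/def2-SVP, with geometries and harmonic frequencies of that level, as ideal gases at 298.15 K and 1 atm each; in this class two molecules meet at the saddle point. The Gibbs free energy of activation is the electronic barrier plus the changes in zero-point energy and thermal enthalpy, plus the entropy term, which is minus the temperature times the change in entropy. The barrier goes from 10.9 kcal/mol in electronic energy to 24.1 kcal/mol in free energy: by +13.2 kcal/mol. Two molecules become one unit at the saddle point, so free motion turns into vibration: the entropy term alone comes to +12.8 kcal/mol. 86 reactions counted for the class: a median correction of +14.1 kcal/mol, four in five between +12.9 kcal/mol and +14.9 kcal/mol; here it lies inside that range. Among these reactions a correction of +14.1 kcal/mol brought the electronic barrier to the one in free energy, within a margin of 1.2 kcal/mol, in at least four cases in five. For this reaction the sum is 25.0 kcal/mol, the computed barrier 24.1 kcal/mol: a gap of 0.9 kcal/mol, inside the margin.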